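Isoxazole, benzene, isoxazole: case A, `CC(C)(C)c1cc(NC(=O)Nc2ccc(-c3c[c:1]([NH:5][C:3](C4CC4)=[O:2])on3)cc2)no1`, runs as a chain of rings, with a urea linking the first pair and a direct carbon-carbon bond linking the second. The far isoxazole wears a tert-butyl group, while the near one carries N5 on C1, the ring carbon beside the ring oxygen. N5 holds H5 and the carbonyl carbon C3, and C3 bears O2 and a cyclopropyl group.

A neural network potential named OrbMol v2 gave the structures and energies.

Case B, `Cc1ncc2cc(-c3c(Cl)cccc3Cl)[c:7]([NH:8][C:10](C(Cl)Cl)=[O:6])nc2n1`, fuses a pyridine to a pyrimidine, and the pyrimidine wears a methyl group. A dichlorophenyl ring hangs from the pyridine by a single bond, with chlorine on both ortho carbons. C7 sits in the pyridine between the ring nitrogen and the carbon carrying that dichlorophenyl ring. C7 holds N8, and N8 holds H8 and the carbonyl carbon C10, which bears O6 and a dichloromethyl group.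

Case C, `Cc1c2[nH]c(C(=O)O)cc(=O)c2cc[c:16]1[NH:17][C:12]([C:11](O)=[O:13])=[O:15]`, fuses a benzene ring to a pyridone, and the pyridone carries a carboxylic acid beside its ring nitrogen. On the benzene ring, C16 stands next to the carbon with the methyl group and holds N17. N17 holds H17 and C12, which bears O15 and continues to C11, the carbon of a further carboxylic acid that includes O13.

Across these drawings the amide nitrogen carries a ring carbon, a hydrogen and a carbonyl carbon.

In each the step is a turn around the carbon-nitrogen bond of an N-aryl amide.

We draw a column for each case and ask: how do the barriers rank?

We take the isoxazole amide first. C1 and H5 of case A trade places: C1 is on the side of O2 before the turn, H5 after the turn. C3-N5 of case A moves from 1.38 Å through 1.46 Å in the transition state to 1.39 Å.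

Counting starts at the starting minimum, in gas-phase electronic energy.

On that scale we write a 16.1 kcal/mol barrier for case A.

Each barrier comes from one starting conformer only.

Counted from the start, the final form of case A is 3.2 kcal/mol higher.

OrbMol v2 aims to copy ωB97M-V in def2-TZVPD.

The amide on the fused pyridine comes next on the board. H8 and C7 of case B trade places: H8 is on the side of O6 before the turn, C7 after the turn. Before the turn C10-N8 of case B is 1.39 Å, at the saddle point 1.44 Å, after the turn 1.38 Å. A turn about C7-N8 of case B comes with the motion. We mark a saddle point 10.8 kcal/mol above the start for case B. The step of case B ends 4.4 kcal/mol above its start.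

Each molecule has a single computed transition state here, and more may exist.

Now we move to the arm that ends in the carboxylic acid. The side of O15 of case C is held by C16 before the turn and by H17 after the turn. Before the turn C12-N17 of case C is 1.36 Å, at the transition state 1.43 Å, after the turn 1.36 Å. H17···O13 of case C is 2.2 Å before the turn, 3.2 Å in the transition structure and 3.9 Å after the turn. C16-N17 of case C turns as well on the way, and the group joined through C12-C11 of case C turns as well. Our last entry is a 21.7 kcal/mol barrier for case C. The second minimum of case C sits 5.2 kcal/mol above the first.

The barriers rise in the order case B, case A, case C.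

We circle the far ends of the drawings: the urea chain, the dichlorophenyl ring, the ring acid.

These molecules differ in more than the groups beside the axis.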